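Start with the groups at the reacting atoms in `COC(=O)[CH2:7][C:2](C)(C)[N+:3](C)(C)[O-:6]>>COC(=O)[CH:7]=[C:2](C)C.C[N:3](C)[OH:6]`. The step drawn here, read from left to right, is a Cope elimination. The reactant `COC(=O)[CH2:7][C:2](C)(C)[N+:3](C)(C)[O-:6]` is an amine oxide with a formal positive charge on N3 and a formal negative charge on O6; N3 carries two methyl groups besides O6 and C2. C2 is a quaternary carbon: it holds two methyl groups, N3 and C7, and no hydrogen. Next to it, C7 is a methylene carbon that holds H7, a second hydrogen and the methyl ester group. Two bonds break in this step, H7-C7 and C2-N3, and one forms, H7-O6. C7-C2 rises to a double bond. What is new in `COC(=O)[CH:7]=[C:2](C)C` is that double bond, with C7 now bearing one hydrogen and the ester group, and C2 bearing two methyl groups. The second product, `C[N:3](C)[OH:6]`, is a neutral hydroxylamine in which O6 bears the former H7. Both barriers are electronic energies in the gas phase, counted from the reactant at its lowest located minimum, on geometries from B3LYP-D3(BJ)/def2-SVP. The barrier of this step: 10.1 kcal/mol at B3LYP-D3(BJ)/def2-SVP; 14.8 kcal/mol at ωB97M-V/def2-TZVP; the move, +4.7 kcal/mol. Its class, 81 steps computed alike, has a median of +9.1 kcal/mol for that change, with eight of ten from +4.9 kcal/mol to +12.0 kcal/mol: this step lies under the lower end of that span. Take what B3LYP-D3(BJ)/def2-SVP gives for the barrier of a next step computed alike, add the class's median, and the result estimates the ωB97M-V/def2-TZVP barrier within an allowance of 4.2 kcal/mol: among the steps counted the allowance covered eight of ten or more. Taken as it is, this step's barrier at B3LYP-D3(BJ)/def2-SVP misses the one at ωB97M-V/def2-TZVP by 4.7 kcal/mol; the class's median added gives a sum of 19.2 kcal/mol, 4.4 kcal/mol away: outside the allowance. The 81 steps counted do not include this step.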